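I start with the drawing: `[C@@H](NC/N=C/c1cc2c([n:7]c1)[nH]cc2)(c1cc2c(cc1)nccc2)C.C[CH2:3][Br:8]>>C(N[C@@H](C)c1cc2c(cc1)nccc2)/N=C/c1c[n+:7](c2c(cc[nH]2)c1)[CH2:3]C.[Br-:8]`. N7 sits in a six-membered ring and is bonded to two ring carbons. One of them is a fusion carbon, shared with the five-membered ring and bonded to that ring's nitrogen, which bears a hydrogen. N7 bears no substituent in the substrate. C3 is a methylene carbon with a methyl group on one side and Br8 on the other. In the product, N7 carries the ethyl group and a formal positive charge, and Br8 is a bromide anion. Two bonds change: N7-C3 forms and C3-Br8 breaks. In kind, the step is an SN2 attack on an alkyl halide by a pyridine-type ring nitrogen.

How high is the saddle point between these two sides? Is that one number, or several? Which kind of energy do I quote, and from which zero do I count? I take these one at a time.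

I fix my convention now: gas-phase electronic energy is meant, counted from the separate molecules, unless noted. Structures and energies rest on a neural network potential, OrbMol v2. My reference figure for this step is a 24.5 kcal/mol barrier, in electronic energy, above the isolated molecules. The path began from one starting conformer.

Now I change the kind of energy and keep the saddle point. I go straight to free energy. The treatment after Grimme gives each vibration an entropy between that of a harmonic oscillator and that of a free rotor, closer to the rotor the softer the vibration, while zero-point energy and enthalpy stay harmonic. The barrier from the separate molecules climbs by 13.6 kcal/mol as free energy (low modes treated after Grimme, 1 atm and 298 K) is used instead of electronic energy. The calculation then has a 38.1 kcal/mol barrier, in free energy, above the isolated molecules.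

Next I change the zero. Two partners can be counted apart, or as the pair they form. How far apart do those two zeros lie? From the complex of both partners the electronic barrier is 5.7 kcal/mol higher than from the separate molecules. The electronic figure on this second zero is a 30.2 kcal/mol barrier, in electronic energy, above the two partners' complex. Its free-energy partner is a 30.9 kcal/mol barrier, in free energy, above the partners' complex. The potential stands in for ωB97M-V with def2-TZVPD.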